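A: The bonds to make and break stand in `CC/[CH:5]=[CH:2]/[O:6][CH2:1]/[CH:3]=[CH:7]\C>>CC[C@@H:5]([C@@H:7](C)[CH:3]=[CH2:1])[CH:2]=[O:6]`: C5-C7 forms and O6-C1 breaks.

B: What do those atoms carry in the starting ether?

A: O6 holds two carbons. On one side is C2, double-bonded to C5, and C5 bears the ethyl group. On the other side is the methylene carbon C1, joined to C3, and C3 is double-bonded to C7, which bears the methyl group.

B: Walk me along the chain between the two carbons that have to meet.

A: C5, C2, O6, C1, C3, C7: six atoms in an open chain, with C5 and C7 as its ends.

B: Cutting O6-C1 in the middle of that chain and joining its ends leaves the drawn double bonds with wrong partners. What happens to them?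

A: C2-O6 rises to a double bond and C5-C2 drops to a single bond. On the other arm, C1-C3 rises to a double bond and C3-C7 drops to a single bond.

B: Does any atom leave?

A: None. The product `[CH2:1]=[CH:3][C@H:7](C)[C@@H:5]([CH:2]=[O:6])CC` is an isomer of the ether. C2 is now an aldehyde carbon on C5, and C1 is the methylene end of a vinyl group on C7.

B: And the stereochemistry as drawn?

A: The ethyl group and O6 stand trans across the double bond of C5 and C2. The methyl group and C1 stand cis across the double bond of C3 and C7. In the product, C5 and C7 are both stereocentres, side by side.

B: What shape do the reacting atoms take on the way?

A: At the transition state they form a ring of six atoms, in a chair.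

B: How high is the pass?

A: Each number in a solvent rests on single points at the gas-phase geometries, in electronic energy at B3LYP-D3(BJ)/def2-SVP, and is set against the gas phase; the barrier is counted from the minimum at the reactant end of the path; up to 0.5 kcal/mol counts as about the same.

B: The calculation gives this rearrangement a barrier of 25.2 kcal/mol in the gas phase.

A: Acetonitrile lowers the barrier by 1.1 kcal/mol in the conductor-like model and lowers it by 0.3 kcal/mol in SMD: the second counts as about the same as in the gas phase.

B: Toluene lowers the barrier by 0.6 kcal/mol in the conductor-like model and raises it by 0.1 kcal/mol in SMD: the second counts as about the same as in the gas phase.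

A: Between the two solvents in the conductor-like model the barrier differs by 0.5 kcal/mol, which counts as about the same.

B: Charges are IAO charges.

A: As drawn, the labelled atoms are C5, C2, O6, C1, C3 and C7, where C5-C7 forms, O6-C1 breaks, C2-O6 and C1-C3 rise to double bonds, and C5-C2 and C3-C7 drop to single bonds.

B: At the transition state the labelled atoms bear 0.17 e more charge, signs aside, than at the reactant end of the path.

A: Of every 100 of the 2,962 steps computed alike whose labelled atoms bear over 0.10 e more charge, signs aside, at the transition state, acetonitrile in the conductor-like model lowers the barrier in 71, leaves it about the same in 20 and raises it in 9: this step is one of the 71 with the lower barrier; in SMD acetonitrile leaves this step's barrier about the same.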